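What exactly do people mean by "the barrier" when `O=[C:9]=[CH:2]Cl` adds to `CC(C)(C)C[CH:7]=[O:6]`?

Good question, and the drawings are the place to start. C2 carries a chlorine and a hydrogen and is double-bonded to C9, and C9 also holds a terminal oxygen. C7 is the aldehyde carbon, double-bonded to O6, and its other neighbour is a methylene group bearing a tert-butyl group. C2-C7 forms and C9-O6 forms. C2-C9 drops to a single bond, and C7-O6 drops to a single bond. The product `CC(C)(C)C[C@@H]1OC(=O)[C@@H]1Cl` holds a four-membered ring.

What might someone predict from these drawings alone? The forecaster reasoned that the chlorine on C2 should make C9 a better acceptor. One would expect an ordinary uncatalysed barrier for this pairing, eased by that chlorine, with no Lewis acid at the aldehyde. The forecaster reasoned that trading two pi bonds for two new single bonds should be favourable, and that the four-membered ring should give part of that gain back.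

Now we need one convention for the energies ahead. The level is ωB97M-V/def2-TZVP//B3LYP-D3(BJ)/def2-SVP in the gas phase and the energies are given in electronic energy, unless something else is named; a barrier is counted from the separated molecules. On that footing, the calculation gives a 17.3 kcal/mol barrier in electronic energy above the separated molecules at ωB97M-V/def2-TZVP//B3LYP-D3(BJ)/def2-SVP in the gas phase. The blind forecast of 29.0 kcal/mol for the barrier in electronic energy above the separated molecules at ωB97M-V/def2-TZVP//B3LYP-D3(BJ)/def2-SVP in the gas phase was 11.7 kcal/mol too high. Across the whole step, from one side to the other, the calculation arrives at a reaction energy of -38.5 kcal/mol in electronic energy between the separate, relaxed molecules of the two sides at ωB97M-V/def2-TZVP//B3LYP-D3(BJ)/def2-SVP in the gas phase. The blind forecast of -24.0 kcal/mol for the reaction energy in electronic energy between the separate, relaxed molecules of the two sides at ωB97M-V/def2-TZVP//B3LYP-D3(BJ)/def2-SVP in the gas phase was 14.5 kcal/mol too high.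

Now the starting point of the count. Move that start, and the same saddle point stands at a 23.3 kcal/mol barrier in electronic energy above the complex of the two partners at ωB97M-V/def2-TZVP//B3LYP-D3(BJ)/def2-SVP in the gas phase. The gap between the two zeros can also be stated for the level of the geometries. Counted from the complex of the two partners the barrier in electronic energy at B3LYP-D3(BJ)/def2-SVP in the gas phase is 8.5 kcal/mol higher than counted from the separated molecules. Keep basis-set superposition in mind: with a double-zeta basis, partners that sit close use each other's basis functions, so the complex and the saddle point both come out a few kcal/mol too low relative to the separated molecules.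

Next, keep the geometries and change the method. On the geometries optimised at B3LYP-D3(BJ)/def2-SVP, the saddle point's and those of the minima on both sides, the barrier in electronic energy above the separated molecules in the gas phase comes to 12.6 kcal/mol at B3LYP-D3(BJ)/def2-SVP, 15.7 kcal/mol at B3LYP-D3(BJ)/def2-TZVP, 15.0 kcal/mol at M06-2X/6-31G(d) and 17.3 kcal/mol at ωB97M-V/def2-TZVP. Each move away from the starting level has its own size: going from B3LYP-D3(BJ)/def2-SVP to B3LYP-D3(BJ)/def2-TZVP//B3LYP-D3(BJ)/def2-SVP, in electronic energy in the gas phase, raises the barrier, counted from the separated molecules, by 3.1 kcal/mol. Likewise, going from B3LYP-D3(BJ)/def2-SVP to M06-2X/6-31G(d)//B3LYP-D3(BJ)/def2-SVP, in electronic energy in the gas phase, raises the barrier, counted from the separated molecules, by 2.5 kcal/mol.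

The final variable is the medium. Going from the gas phase to a conductor-like polarizable continuum model of acetonitrile at B3LYP-D3(BJ)/def2-SVP, in electronic energy, moves the barrier, counted from the separated molecules, by 0.3 kcal/mol, which counts as about the same. Going from the gas phase to the SMD (solvation model based on density) continuum model of acetonitrile at B3LYP-D3(BJ)/def2-SVP, in electronic energy, moves the barrier, counted from the separated molecules, by 0.7 kcal/mol, which counts as about the same. Two further continuum settings complete the set: going from the gas phase to a conductor-like polarizable continuum model of toluene at B3LYP-D3(BJ)/def2-SVP, in electronic energy, moves the barrier, counted from the separated molecules, by 0.3 kcal/mol, which counts as about the same, and going from the gas phase to the SMD (solvation model based on density) continuum model of toluene at B3LYP-D3(BJ)/def2-SVP, in electronic energy, moves the barrier, counted from the separated molecules, by 0.1 kcal/mol, which counts as about the same.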